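`NC(=O)c1ccc(NC(=O)CS[c:7]2nc3cnc(Cl)[n:1][c:6]3[n:5]2-[c:4]2[c:3]3ccccc3cc[cH:8]2)c(Cl)c1`
`N#[C:11][c:10]1c(=O)[nH]c2nn(-c3ccccc3)[n:12][c:16]2[c:13]1-[c:9]1[c:15]2[cH:18]cccc2[nH][c:17]1[CH3:14]`

The thing that turns here is a single bond joining ring to ring: N5-C4 in molecule A, `NC(=O)c1ccc(NC(=O)CS[c:7]2nc3cnc(Cl)[n:1][c:6]3[n:5]2-[c:4]2[c:3]3ccccc3cc[cH:8]2)c(Cl)c1`, and C13-C9 in molecule B, `N#[C:11][c:10]1c(=O)[nH]c2nn(-c3ccccc3)[n:12][c:16]2[c:13]1-[c:9]1[c:15]2[cH:18]cccc2[nH][c:17]1[CH3:14]`. In each the step is a rotation about the bond between two aromatic rings, by way of the flat form. In molecule A, N5 is a nitrogen of an imidazole ring fused to a pyrimidine, and C4 is a carbon of a naphthalene. In molecule B, C13 sits in a pyridone ring fused to a triazole, and C9 is a carbon of the pyrrole ring of an indole. Shared at the moving part: a fused ring system on both ends of the axis, with an imidazole or pyrrole ring supplying one end. The difference starts on the axis itself, with a nitrogen at one end in molecule A and carbon at both ends in molecule B.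

Now the flanking atoms, taken in turn. Of the four atoms beside the axis of molecule A, C3 belongs to a fused ring, C8 bears a hydrogen, C6 belongs to a fused ring and C7 bears a sulfur substituent. From that sulfur, a methylene and an amide lead out to a chlorinated benzene ring. Going through the plane brings C6 of molecule A past C8 and C7 past C3. Pair to watch first: N1 is bonded to C6, and H8 sits on C8. The nearest approach on that side of molecule A is N1···H8 at 2.16 Å. The twist about N5-C4 of molecule A is about 65° at the start, 23° at the saddle point and about 60° at the end.

On to the second drawing. Of the four atoms beside the axis of molecule B, C17 bears a methyl group, C15 belongs to a fused ring, C10 bears a cyano group and C16 belongs to a fused ring. The indole nitrogen is bonded to C17, and the pyridone carbonyl is bonded to C10. In the flat form of molecule B C10 lines up with C15, and C16 with C17. Here C11 is the cyano carbon on C10, and H18 sits on the benzene carbon bonded to C15. The nearest approach on that side of molecule B is C11···H18 at 2.21 Å. Across the axis, N12 is the triazole nitrogen bonded to C16, and H14 belongs to the methyl group on C17. N12···H14 of molecule B at 2.42 Å is the closest contact on its side at the saddle point. The twist of one ring against the other of molecule B reads 4° at the saddle point, against about 50° at the start and about 50° at the end. The torsion C10-C13-C9-C17 of molecule B is 175° at the saddle point. C13-C9 of molecule B keeps the value 1.46 Å from start to end. The angle C13-C9-C17 of molecule B goes from 126° at the start to 125° at the saddle point and to 126° at the end.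

Energies last. Gas phase and electronic energy hold throughout, and the start of the turn is the zero. Trained on ωB97M-V/def2-TZVPD data, the neural network potential OrbMol v2 supplied geometries and energies; each barrier comes from one starting conformer only. In each case one way over the top was computed, and others may exist. The first path over the top gives a barrier of 26.4 kcal/mol for molecule A. Start and end of molecule A differ by 0.1 kcal/mol and count as level. The second path takes a climb of 20.1 kcal/mol to the saddle point for molecule B. 0.0 kcal/mol parts the two ends of molecule B, which count as level. Molecule B passes over a barrier 6.3 kcal/mol lower than that of molecule A. More than the nearest groups differs between them.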